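The forecaster could see the two drawn structures, the list of bonds that change and the question asked, and no number from the calculation. The starting material is `[H]/N=[C:4](/CC(=O)C=C)[N+:3]#[C-:6]`, in which the isocyanide group hangs on C4 through its nitrogen, N3, with the formally negative carbon C6 at the outer end. C4 is also the carbon of an imine whose nitrogen carries a hydrogen, and a methylene group links it to a vinyl ketone. The product is `[H]/N=[C:4](\[C:6]#[N:3])CC(=O)C=C`, the nitrile. To get there, C4-N3 breaks and C4-C6 forms, and the three reacting atoms make a three-membered ring on the way.

The forecaster pictured the two-atom unit lying side-on to C4, with the old bond stretched and the new one partly made. It reasoned that the climb would be costly, since C4 has to slide around a tightly bound fragment with poor overlap in the bridged arrangement. The forecaster argued that the double bond at C4 should steady the bridged arrangement somewhat, and it thought that the lone pair on the imine nitrogen would ease the departure of N3. The barrier was therefore expected to sit somewhat below that of a saturated relative. For the geometry, the forecaster expected a roughly even bridge, and it expected the breaking bond to be the shorter of the two, since a carbon-carbon bond was thought to be longer by nature than a carbon-nitrogen bond. The forecaster judged that the saddle point would lie near the midpoint of the migration.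

Now to the geometry from the calculation, where the path has a single stage. The bond to nitrogen starts as C4-N3 at 1.40 Å at the reactant end of the path. At the top of the path the calculation gives C4-N3 at 1.84 Å at the transition state. On this length: the forecast of 1.80 Å for C4-N3 came out 0.04 Å too short, which counts as a hit. The new bond to carbon appears there as C4-C6 at 1.81 Å. On this length: the forecast of 1.87 Å for C4-C6 came out 0.06 Å too long, which counts as a hit. When the migration is over, the calculation gives C4-C6 at 1.46 Å at the product end of the path.

How far each bond has come can also be put in terms of bond order, and for that a convention is needed: the bond orders are of Wiberg's kind, in the IAO basis and the charges are IAO charges, at B3LYP-D3(BJ)/def2-SVP. The saddle point shows C4-C6 with a bond order of 0.48 at the transition state and C4-N3 with a bond order of 0.40. The link inside the migrating unit appears as C6-N3 with a bond order of 2.45. As shares of the whole change, C4-C6 has made 45% of its change in bond order, and C4-N3 has made 62% of its change in bond order. By the calculation, on average the two forming and breaking bonds stand at 53% of their change in bond order. On the position of the saddle point: the blind forecast that the transition state would be central holds: this is a central transition state.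

That leaves the energies, and here too a convention comes before the numbers: unless something else is named, an energy here is an electronic energy at ωB97M-V/def2-TZVP on geometries from B3LYP-D3(BJ)/def2-SVP in the gas phase, and a barrier is counted from the minimum at the reactant end of the path. Across the whole step the calculation gives a -14.0 kcal/mol reaction energy in electronic energy between the minima at the two ends of the path at ωB97M-V/def2-TZVP//B3LYP-D3(BJ)/def2-SVP in the gas phase. For the height of the climb, the functional used for the geometries gives a barrier of 38.1 kcal/mol in electronic energy above the minimum at the reactant end of the path at B3LYP-D3(BJ)/def2-SVP in the gas phase. A second functional gives a barrier of 33.6 kcal/mol in electronic energy above the minimum at the reactant end of the path at M06-2X/def2-TZVP//B3LYP-D3(BJ)/def2-SVP in the gas phase. The third calculation gives a barrier of 32.9 kcal/mol in electronic energy above the minimum at the reactant end of the path at ωB97M-V/def2-TZVP//B3LYP-D3(BJ)/def2-SVP in the gas phase. On the barrier: the blind forecast of 34.0 kcal/mol for the barrier in electronic energy above the minimum at the reactant end of the path at ωB97M-V/def2-TZVP//B3LYP-D3(BJ)/def2-SVP in the gas phase came out 1.1 kcal/mol too high, which counts as a hit.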